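`C=C/[CH:1]=[N+:8](/C)[O-:6].CC/[CH:7]=[CH:9]/C=O`

Which number is "the barrier" of this step, when the same saddle point can be quoted in so many ways?

Begin with the ring of five atoms in which the bonds change, C1, N8, O6, C9 and C7, and with the reaction as drawn: `C=C/[CH:1]=[N+:8](/C)[O-:6].CC/[CH:7]=[CH:9]/C=O>>C=C[C@H:1]1[N:8](C)[O:6][C@@H:9](C=O)[C@@H:7]1CC`. The step drawn here, read from left to right, is a 1,3-dipolar cycloaddition of a nitrone to an alkene. Two bonds form: C1-C7 closes one side of the ring, and O6-C9 closes the other. On the way, C1-N8 drops to a single bond, and C7-C9 drops to a single bond too. The transition state we are following is exo, and it is s-cis at the carbonyl group on C9.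

Three questions now lie open. How high is this saddle point above the two separated molecules? Where does the number go once vibrations and temperature enter? And what happens when the standard state is changed?

We need a common footing for the answers: unless something else is named, barriers are counted from the separated molecules and given in electronic energy, in the gas phase, at ωB97M-V/def2-TZVP//B3LYP-D3(BJ)/def2-SVP. On that footing the calculation gives a barrier that comes to 15.8 kcal/mol above the separated molecules, in electronic energy at ωB97M-V/def2-TZVP//B3LYP-D3(BJ)/def2-SVP in the gas phase.

Now take the kinds of energy one at a time. Zero-point energy is the vibrational energy that a molecule keeps even in its lowest vibrational state. With this term included, the step has a barrier that comes to 17.1 kcal/mol above the separated molecules, in electronic energy with zero-point energy at ωB97M-V/def2-TZVP//B3LYP-D3(BJ)/def2-SVP in the gas phase. The same comparison can be made at the level of the geometries: going from electronic energy to electronic energy with zero-point energy at B3LYP-D3(BJ)/def2-SVP in the gas phase raises the barrier, counted from the separated molecules, by 1.3 kcal/mol.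

Enthalpy is the next kind, and here the step shows a barrier that comes to 16.5 kcal/mol above the separated molecules, in enthalpy at ωB97M-V/def2-TZVP//B3LYP-D3(BJ)/def2-SVP in the gas phase. Seen as a shift, going from electronic energy to enthalpy at B3LYP-D3(BJ)/def2-SVP in the gas phase moves the barrier, counted from the separated molecules, by 0.7 kcal/mol: the two values count as about the same.

Free energy comes next, and the saddle point then stands at a barrier that comes to 30.3 kcal/mol above the separated molecules, in free energy (harmonic, 1 atm) at ωB97M-V/def2-TZVP//B3LYP-D3(BJ)/def2-SVP in the gas phase. As a shift, going from electronic energy to free energy (harmonic, 1 atm) at B3LYP-D3(BJ)/def2-SVP in the gas phase raises the barrier, counted from the separated molecules, by 14.5 kcal/mol. The low modes get their own treatment in the next number, a barrier that comes to 30.9 kcal/mol above the separated molecules, in free energy (low modes after Grimme, 1 atm) at ωB97M-V/def2-TZVP//B3LYP-D3(BJ)/def2-SVP in the gas phase. Expressed as a shift, going from electronic energy to free energy (low modes after Grimme, 1 atm) at B3LYP-D3(BJ)/def2-SVP in the gas phase raises the barrier, counted from the separated molecules, by 15.1 kcal/mol.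

The standard state is the last setting on our list. The harmonic treatment now yields a barrier that comes to 28.4 kcal/mol above the separated molecules, in free energy (harmonic, 1 M) at ωB97M-V/def2-TZVP//B3LYP-D3(BJ)/def2-SVP in the gas phase. Its shift is stated in the same way: going from electronic energy to free energy (harmonic, 1 M) at B3LYP-D3(BJ)/def2-SVP in the gas phase raises the barrier, counted from the separated molecules, by 12.6 kcal/mol. The treatment of the low modes now yields a barrier that comes to 29.0 kcal/mol above the separated molecules, in free energy (low modes after Grimme, 1 M) at ωB97M-V/def2-TZVP//B3LYP-D3(BJ)/def2-SVP in the gas phase. Once more as a shift, going from electronic energy to free energy (low modes after Grimme, 1 M) at B3LYP-D3(BJ)/def2-SVP in the gas phase raises the barrier, counted from the separated molecules, by 13.2 kcal/mol.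

Where does the path end? It ends in the five-membered ring of `C=C[C@@H]1[C@@H](CC)[C@H](C=O)ON1C`. The geometry level finds a reaction energy that comes to -8.4 kcal/mol between the minima at the two ends of the path, in electronic energy at B3LYP-D3(BJ)/def2-SVP in the gas phase. The step also has a reaction energy that comes to -18.2 kcal/mol between the minima at the two ends of the path, in electronic energy at ωB97M-V/def2-TZVP//B3LYP-D3(BJ)/def2-SVP in the gas phase.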